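The ring of atoms in which the bonds change, at the endo saddle point of `Br/[CH:4]=[CH:5]/[CH:1]=[CH2:9].c1coc(C[CH:7]=[O:8])c1>>Br[C@@H:4]1[CH:5]=[CH:1][CH2:9][O:8][C@@H:7]1Cc1ccco1`, has six members: C4, C5, C1, C9, O8 and C7. As drawn, from left to right, this step is a hetero-Diels-Alder reaction of a diene with a heterodienophile. Reading the two sides as drawn, the aldehyde carbon C7 and its oxygen O8 meet the two ends of the diene: C4, which carries the bromine, and the methylene end C9. Two bonds form, C4-C7 and C9-O8. C7-O8 drops to a single bond, as do C4-C5 and C1-C9, while C5-C1 rises to a double bond. The furan ring stands unchanged on both sides, hanging from C7 through its methylene link.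

The saddle point and the minima on both sides were optimised at B3LYP-D3(BJ)/def2-SVP. Every other level in this account is a single point on those structures. For anyone planning around such a step, three questions are open. How high is the barrier at the geometry's own level? What does each other level give for the same structures? How far does each of those numbers stand from the first one?

The setting, unless another is named: electronic energy, B3LYP-D3(BJ)/def2-SVP, the gas phase, with a barrier measured from the separated molecules. The geometry's own level returns a barrier of 17.4 kcal/mol in electronic energy above the separated molecules at B3LYP-D3(BJ)/def2-SVP in the gas phase. The same structures, with the first functional taken on its own, carry a barrier of 29.5 kcal/mol in electronic energy above the separated molecules at B3LYP/def2-SVP//B3LYP-D3(BJ)/def2-SVP in the gas phase. With the basis set changed, the calculation puts down a barrier of 21.6 kcal/mol in electronic energy above the separated molecules at B3LYP-D3(BJ)/def2-TZVP//B3LYP-D3(BJ)/def2-SVP in the gas phase. A second functional on that basis set brings a barrier of 19.2 kcal/mol in electronic energy above the separated molecules at PBE0-D3(BJ)/def2-TZVP//B3LYP-D3(BJ)/def2-SVP in the gas phase. A third one on the same basis set brings a barrier of 25.1 kcal/mol in electronic energy above the separated molecules at ωB97X-D/def2-TZVP//B3LYP-D3(BJ)/def2-SVP in the gas phase.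

Now the product end of the step, the ring `Br[C@@H]1C=CCO[C@@H]1Cc1ccco1`. The geometry's own level assigns it a reaction energy that comes to -30.4 kcal/mol in electronic energy between the separate, relaxed molecules of the two sides at B3LYP-D3(BJ)/def2-SVP in the gas phase. Next in the same sequence stands a reaction energy that comes to -21.4 kcal/mol in electronic energy between the separate, relaxed molecules of the two sides at B3LYP/def2-SVP//B3LYP-D3(BJ)/def2-SVP in the gas phase. The changed basis set brings a reaction energy that comes to -24.4 kcal/mol in electronic energy between the separate, relaxed molecules of the two sides at B3LYP-D3(BJ)/def2-TZVP//B3LYP-D3(BJ)/def2-SVP in the gas phase. The second functional comes out with a reaction energy that comes to -33.5 kcal/mol in electronic energy between the separate, relaxed molecules of the two sides at PBE0-D3(BJ)/def2-TZVP//B3LYP-D3(BJ)/def2-SVP in the gas phase, and the third with a reaction energy that comes to -29.1 kcal/mol in electronic energy between the separate, relaxed molecules of the two sides at ωB97X-D/def2-TZVP//B3LYP-D3(BJ)/def2-SVP in the gas phase.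

That leaves the distance of each barrier from the starting number, taken in the same sequence. On the original basis set, in electronic energy in the gas phase, the change from B3LYP-D3(BJ)/def2-SVP to B3LYP/def2-SVP//B3LYP-D3(BJ)/def2-SVP raises the barrier, counted from the separated molecules, by 12.1 kcal/mol. With the basis set changed, in electronic energy in the gas phase, the change from B3LYP-D3(BJ)/def2-SVP to B3LYP-D3(BJ)/def2-TZVP//B3LYP-D3(BJ)/def2-SVP raises the barrier, counted from the separated molecules, by 4.2 kcal/mol. For the second functional, in electronic energy in the gas phase, the change from B3LYP-D3(BJ)/def2-SVP to PBE0-D3(BJ)/def2-TZVP//B3LYP-D3(BJ)/def2-SVP raises the barrier, counted from the separated molecules, by 1.8 kcal/mol. And for the third, in electronic energy in the gas phase, the change from B3LYP-D3(BJ)/def2-SVP to ωB97X-D/def2-TZVP//B3LYP-D3(BJ)/def2-SVP raises the barrier, counted from the separated molecules, by 7.7 kcal/mol.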